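Question: for the addition of `C[CH:2]=[O:3]` to `C/[CH:6]=[CH:9]/[CH:7]=[CH:4]/OC`, which gives the six-membered ring of `CO[C@@H]1C=C[C@H](C)[C@H](C)O1`, how high is the barrier, how long are the two new bonds at the transition state, and where along the way does that transition state lie?

The forecaster thought at once of a cycloaddition in which the diene ends C4 and C6 add across the carbonyl group. The forecaster reasoned that the methoxy group on C4 would push electron density to C6, and that C6 would therefore be the nucleophilic end. It reasoned that the carbonyl carbon C2 would be the electrophilic end of the aldehyde. The carbon-carbon contact was expected to be the closer one at the transition state, and the carbon-oxygen contact was expected to be still long. The forecaster thought that the methyl groups on C6 and C2 should lengthen the carbon-carbon contact slightly. For the barrier, the forecaster argued that a plain aliphatic aldehyde without a Lewis acid would be a weak reaction partner. It reasoned that joining two molecules into one would add an entropic cost in free energy. The diene was expected to stay close to planar and the carbonyl carbon to be little pyramidalised, so the forecaster judged that the transition state would be central.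

Now the calculation. To fix the names, partner A is `C/[CH:6]=[CH:9]/[CH:7]=[CH:4]/OC`, which bears C4, C6, C7 and C9, and partner B is `C[CH:2]=[O:3]`, which bears C2 and O3. In the drawn structures C6-C2 forms and C4-O3 forms, and this closes the ring. In the calculation the reacting atoms form a ring of six atoms at the endo saddle point, and the path runs in one stage. The optimised saddle point has a single imaginary frequency of 509i cm-1. For the carbon-carbon contact it shows a C6-C2 distance of 2.00 Å at the transition state. The forecast of 2.08 Å for C6-C2 is 0.08 Å longer than the calculated value and counts as a hit. The carbon-oxygen contact comes out with a C4-O3 distance of 2.09 Å. On this second length, the forecast of 2.45 Å for C4-O3 is 0.36 Å longer than the calculated value.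

The next question is the height of the barrier. As a convention for the energies, the level is ωB97M-V/def2-TZVP//B3LYP-D3(BJ)/def2-SVP in the gas phase and the energies are given in free energy (low modes after Grimme, 1 M), unless something else is named; a barrier is counted from the separated molecules. Across the functionals tried, with the saddle point and the minima on both sides kept as optimised at B3LYP-D3(BJ)/def2-SVP, the barrier in free energy (low modes after Grimme, 1 M) above the separated molecules in the gas phase comes to 29.4 kcal/mol at B3LYP-D3(BJ)/def2-SVP, 32.9 kcal/mol at B3LYP-D3(BJ)/def2-TZVP, 32.6 kcal/mol at M06-2X/6-311+G(d,p), 33.7 kcal/mol at ωB97X-D/6-311+G(d,p) and 33.8 kcal/mol at ωB97M-V/def2-TZVP. Concerning the barrier, the blind forecast of 29.0 kcal/mol for the barrier in free energy (low modes after Grimme, 1 M) above the separated molecules at ωB97M-V/def2-TZVP//B3LYP-D3(BJ)/def2-SVP in the gas phase lies 4.8 kcal/mol under the calculated value.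

What remains is the place of the transition state between the two sides. For the quantities used here, the bond orders are of Wiberg's kind, in the IAO basis and the charges are IAO charges, at B3LYP-D3(BJ)/def2-SVP. Bond by bond, C6-C2 stands at 51% of its change in bond order at the transition state, and C4-O3 stands at 29% of its change in bond order. On average the two forming bonds stand at 40% of their change in bond order. As to its position, the blind forecast that the transition state would be central does not hold: this is an early transition state.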